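The ring of atoms in which the bonds change can be read from `CC(C)(C)[CH:6]=[N+:8]=[N-:5].N#CC[C:1]#[CH:4]>>CC(C)(C)[C@@H:6]1[N:8]=[N:5][CH:4]=[C:1]1CC#N`: at the saddle point the reacting atoms C6, N8, N5, C4 and C1 form a ring of five. As drawn, from left to right, this step is a 1,3-dipolar cycloaddition of a diazo compound to an alkyne.

Which bonds change? In the first molecule, C6 carries the tert-butyl group and one hydrogen and is double-bonded to N8, which is double-bonded in turn to the terminal N5. N8 bears the positive formal charge and N5 the negative one. In the second molecule, C1 and C4 share a triple bond; C4 carries a hydrogen, and C1 carries the cyanomethyl group. Two bonds form, C6-C1 and N5-C4, so a ring closes across both ends of the three-atom unit. C6-N8 drops to a single bond. C1-C4 is drawn triple on the left of the arrow and double on the right.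

Where do the structures come from? The saddle point and the minima on both sides were optimised at B3LYP-D3(BJ)/def2-SVP, in the gas phase. Every other level named here is a single point on those structures. Two questions are open. How high is the barrier at each level? And how far does each barrier stand from the one at the level of the optimisation?

Barriers are counted from the separated molecules; unless something else is named they are given in electronic energy, in the gas phase, at B3LYP-D3(BJ)/def2-SVP. The level of the optimisation itself yields a barrier of 8.9 kcal/mol at B3LYP-D3(BJ)/def2-SVP in the gas phase, in electronic energy, above the separated molecules.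

What do the single points give for this saddle point? The first of them yields a barrier of 16.2 kcal/mol at B3LYP/6-31G(d)//B3LYP-D3(BJ)/def2-SVP in the gas phase, in electronic energy, above the separated molecules. Keeping that basis set and changing the functional yields a barrier of 10.5 kcal/mol at M06-2X/6-31G(d)//B3LYP-D3(BJ)/def2-SVP in the gas phase, in electronic energy, above the separated molecules. Keeping this functional and changing the basis set yields a barrier of 14.0 kcal/mol at M06-2X/def2-TZVP//B3LYP-D3(BJ)/def2-SVP in the gas phase, in electronic energy, above the separated molecules. Another functional on that basis set yields a barrier of 14.3 kcal/mol at ωB97X-D/def2-TZVP//B3LYP-D3(BJ)/def2-SVP in the gas phase, in electronic energy, above the separated molecules.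

What about the two ends of the path? Now the reaction energies. The level of the optimisation comes to a -58.3 kcal/mol reaction energy at B3LYP-D3(BJ)/def2-SVP in the gas phase, in electronic energy, between the separate, relaxed molecules of the two sides. The single points, in the order used for the barriers, begin with a -52.9 kcal/mol reaction energy at B3LYP/6-31G(d)//B3LYP-D3(BJ)/def2-SVP in the gas phase, in electronic energy, between the separate, relaxed molecules of the two sides. Next stands a -63.3 kcal/mol reaction energy at M06-2X/6-31G(d)//B3LYP-D3(BJ)/def2-SVP in the gas phase, in electronic energy, between the separate, relaxed molecules of the two sides. Then comes a -55.2 kcal/mol reaction energy at M06-2X/def2-TZVP//B3LYP-D3(BJ)/def2-SVP in the gas phase, in electronic energy, between the separate, relaxed molecules of the two sides. The last of them is a -59.0 kcal/mol reaction energy at ωB97X-D/def2-TZVP//B3LYP-D3(BJ)/def2-SVP in the gas phase, in electronic energy, between the separate, relaxed molecules of the two sides.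

How far, then, does each barrier stand from the one at the level of the optimisation? The levels come in the same order again. From B3LYP-D3(BJ)/def2-SVP to B3LYP/6-31G(d)//B3LYP-D3(BJ)/def2-SVP the barrier, counted from the separated molecules, rises by 7.3 kcal/mol; both barriers are in electronic energy in the gas phase. For the next level, from B3LYP-D3(BJ)/def2-SVP to M06-2X/6-31G(d)//B3LYP-D3(BJ)/def2-SVP the barrier, counted from the separated molecules, rises by 1.6 kcal/mol; both barriers are in electronic energy in the gas phase. With the basis set changed, from B3LYP-D3(BJ)/def2-SVP to M06-2X/def2-TZVP//B3LYP-D3(BJ)/def2-SVP the barrier, counted from the separated molecules, rises by 5.1 kcal/mol; both barriers are in electronic energy in the gas phase. For the remaining level, from B3LYP-D3(BJ)/def2-SVP to ωB97X-D/def2-TZVP//B3LYP-D3(BJ)/def2-SVP the barrier, counted from the separated molecules, rises by 5.4 kcal/mol; both barriers are in electronic energy in the gas phase.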